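In the reaction `COC(=O)[N-:3][N+:6](C)=[CH2:2].O=C[CH:1]=[CH2:8]>>COC(=O)[N:3]1[N:6](C)[CH2:2][CH2:8][C@@H:1]1C=O`, the methoxycarbonyl group sits on N3, a methyl group sits on N6, and a formyl group sits on C1. N3 carries the formal negative charge, N6 carries the formal positive charge, and the two nitrogens are bonded to each other. N6 is also doubly bonded to C2, a methylene carbon with no further substituent, so the partner `[CH2:2]=[N+:6](C)[N-:3]C(=O)OC` offers a chain of three atoms with N3 and C2 at its ends. The other partner, `[CH2:8]=[CH:1]C=O`, offers a carbon-carbon double bond between C1 and C8. C1 bears one hydrogen and the formyl group, and C8 is a bare methylene end. The labels across the arrow say how the two chains join: C2 meets C8, and N3 meets C1. The methylene end of one partner therefore bonds to the methylene end of the other, and the nitrogen with the methoxycarbonyl group bonds to the carbon with the formyl group. Two bonds form in this step, C2-C8 and N3-C1. C2-N6 drops to a single bond, and C8-C1 drops to a single bond. The product `COC(=O)[N:3]1[C@@H:1](C=O)[CH2:8][CH2:2][N:6]1C` as drawn holds a saturated ring of five members, two adjacent nitrogens and three carbons. Neither nitrogen bears a formal charge in the product, and C1 is its one stereocentre as drawn. The methoxycarbonyl, methyl and formyl groups stay on the atoms that carried them in the reactants. The saddle point of this step has the exo shape, with the formyl group s-cis to the reacting C8-C1 double bond. Each number in a solvent rests on single points at the gas-phase geometries, in electronic energy at B3LYP-D3(BJ)/def2-SVP, and is set against the gas phase; the barrier is counted from the complex of the two partners; up to 0.5 kcal/mol counts as about the same. For this step the calculation gives a barrier of 4.9 kcal/mol in the gas phase. The conductor-like model raises the barrier by 0.1 kcal/mol in acetonitrile and raises it by 0.1 kcal/mol in toluene: both count as about the same as in the gas phase. SMD lowers the barrier by 0.4 kcal/mol in acetonitrile and lowers it by 0.3 kcal/mol in toluene: both count as about the same as in the gas phase. Which of the two continuum models is used, the conductor-like one or SMD, moves the barrier by no more than 0.5 kcal/mol for either solvent. By charge is meant the IAO charge. The labelled atoms are the two nitrogens N3 and N6, the methylene carbon C2 and the two carbons C1 and C8 of the double bond, and at them C2-C8 and N3-C1 form while C2-N6 and C8-C1 each drop to a single bond. At the transition state the labelled atoms bear 0.14 e less charge, signs aside, than at the reactant end of the path. In every 100 steps computed alike whose labelled atoms bear over 0.10 e less charge, signs aside, at the transition state, acetonitrile in the conductor-like model lowers the barrier in 31, raises it in 32 and leaves it about the same in 37: this step belongs to the 37 with about the same barrier; in SMD acetonitrile leaves this step's barrier about the same.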